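Two alkenes meet one dipole here, the nitrone `COC(=O)C[N+:1](=[CH2:6])[O-:2]`. The nitrone carries an ester-bearing arm on N1, and its reacting ends are the methylene carbon C6 and the oxygen O2. One alkene, `C1CC1[CH:8]=[CH2:7]`, has a cyclopropyl ring on its internal carbon C8; the other, `COC[CH:8]=[CH2:7]`, has a methoxymethyl chain on that same carbon. The reaction of the cyclopropyl member is drawn as `COC(=O)C[N+:1](=[CH2:6])[O-:2].C1CC1[CH:8]=[CH2:7]>>COC(=O)C[N:1]1[CH2:6][CH2:7][C@@H:8](C2CC2)[O:2]1`. In both members C6-C7 forms and O2-C8 forms, while C6-N1 drops to a single bond and C7-C8 drops to a single bond. The varied group stands on C8, an atom that gains a bond, and the dipole is the same in both. Each transition state here is the endo one, its reacting atoms forming a ring of five.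

The forecaster reasoned that the bent bonds of the cyclopropyl ring would act as a weak pi donor. Such donation should raise the occupied frontier orbital of the alkene and lower the barrier somewhat. The ether oxygen of the methoxymethyl chain was expected to pull weakly through the saturated carbon and slightly deactivate the alkene. The forecaster concluded that the cyclopropyl member should have the lower barrier. Both groups were thought to perturb the alkene only weakly, and the gap should stay modest.

Unless the sentence names something else, read every energy as electronic energy at ωB97M-V/def2-TZVP on geometries from B3LYP-D3(BJ)/def2-SVP in the gas phase and every barrier as measured from the separated molecules. On the order of the two barriers, the blind forecast that the cyclopropyl member would have the lower barrier does not hold: the barrier in electronic energy above the separated molecules at ωB97M-V/def2-TZVP//B3LYP-D3(BJ)/def2-SVP in the gas phase for the methoxymethyl member, 9.2 kcal/mol, is lower than that for the cyclopropyl member, 12.1 kcal/mol. The blind forecast of 1.2 kcal/mol for the gap by which the cyclopropyl member would lie below the other, both barriers taken in electronic energy above the separated molecules at ωB97M-V/def2-TZVP//B3LYP-D3(BJ)/def2-SVP in the gas phase, came out 4.1 kcal/mol too large. In the calculation, the barrier in electronic energy above the separated molecules at ωB97M-V/def2-TZVP//B3LYP-D3(BJ)/def2-SVP in the gas phase of the methoxymethyl member lies 2.9 kcal/mol below that of the cyclopropyl member.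

Now the transition states, beginning at the carbon that bears the changed group. The bond closing at C8 is O2-C8. O2-C8 at the transition state of the methoxymethyl member, 2.19 Å, is shorter than that bond at the transition state of the cyclopropyl member, 2.23 Å. The other new bond, C6-C7, joins the unsubstituted alkene carbon C7 to the dipole. The optimised structures have lengths of 2.13 Å for C6-C7 and 2.23 Å for O2-C8 at the transition state of the cyclopropyl member, beside lengths of 2.16 Å for C6-C7 and 2.19 Å for O2-C8 at the transition state of the methoxymethyl member. The charges are IAO charges and the bond orders are of Wiberg's kind, in the IAO basis, at B3LYP-D3(BJ)/def2-SVP. The two members are about the same in the C6-C7 distance, the charge on C6, the charge on O2, the charge on C7 and the charge on C8, all at the transition state. Along the path, the transition state is early in both members.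

For the end of the step, the reaction energy in electronic energy between the separate, relaxed molecules of the two sides at ωB97M-V/def2-TZVP//B3LYP-D3(BJ)/def2-SVP in the gas phase for the methoxymethyl member, -39.7 kcal/mol, is lower than that for the cyclopropyl member, -38.1 kcal/mol. One further pair of barriers remains: the barrier in electronic energy above the separated molecules at B3LYP-D3(BJ)/def2-SVP in the gas phase for the methoxymethyl member, 2.1 kcal/mol, is lower than that for the cyclopropyl member, 5.3 kcal/mol.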